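Study notes on one step, drawn as `C1CC1[N+:6](=[CH2:5])[O-:9].FC(F)(F)[N:3]=[CH2:7]>>FC(F)(F)[N:3]1[CH2:5][N:6](C2CC2)[O:9][CH2:7]1`. Start with the groups on the reacting atoms. N6 carries a three-membered carbon ring and stands between the methylene end C5 and O9, with a formal plus charge on N6 and a formal minus charge on O9. N3 carries the trifluoromethyl group and is double-bonded to the methylene end C7. Partner A is `[CH2:5]=[N+:6]([O-:9])C1CC1`, which bears C5, N6 and O9, and partner B is `[CH2:7]=[N:3]C(F)(F)F`, which bears N3 and C7. The step drawn here, read from left to right, is a 1,3-dipolar cycloaddition of a nitrone to an imine.

Two bonds form, C5-N3 and O9-C7, and a five-membered ring closes through N3, C5, N6, O9 and C7. C5-N6 and N3-C7 each drop to a single bond. What is open: how long are the new bonds at the saddle point, which partner hands charge to the other, what does it cost to bend each partner into shape, how high is the barrier, and where does the step end?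

The optimised saddle point has a single imaginary frequency of 390i cm-1 and lengths of 2.25 Å for C5-N3 and 1.77 Å for O9-C7 at the transition state. In the closed ring the same bonds show C5-N3 measuring 1.49 Å at the product end of the path and O9-C7 measuring 1.42 Å.

The bond orders are of Wiberg's kind, in the IAO basis and the charges are IAO charges, at B3LYP-D3(BJ)/def2-SVP. How far has each new bond come? The bond order of C5-N3 at the transition state, 0.29, is smaller than that of O9-C7, 0.56. In terms of progress, C5-N3 stands at 31% of its change in bond order at the transition state, and O9-C7 stands at 56% of its change in bond order. The bonds of the old framework stand at C5-N6 with a bond order of 1.49, N3-C7 with a bond order of 1.36 and N6-O9 with a bond order of 1.11. Where on the path does this point lie? The saddle point is central, and along the path the bonds change in one stage. The calculation also has a synchronicity of 0.71 at the transition state.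

Now the charge flow. Which partner gives? Partner A has given up 0.22 e of charge at the transition state, and partner B has taken up 0.22 e of charge at the transition state. On the orbital side, the gap from the HOMO of partner B to the LUMO of partner A at B3LYP-D3(BJ)/def2-SVP, 7.6 eV, is larger than the gap from the HOMO of partner A to the LUMO of partner B at B3LYP-D3(BJ)/def2-SVP, 4.4 eV.

Then the energy. Barriers are counted from the complex of the two partners; unless something else is named they are given in electronic energy, in the gas phase, at ωB97M-V/def2-TZVP//B3LYP-D3(BJ)/def2-SVP. This step's numbers are for its exo transition state, which lies above the endo one. The climb comes out as a 10.5 kcal/mol barrier in electronic energy above the complex of the two partners at ωB97M-V/def2-TZVP//B3LYP-D3(BJ)/def2-SVP in the gas phase. What does the bending cost? The electronic distortion energy of partner B at B3LYP-D3(BJ)/def2-SVP in the gas phase, 16.4 kcal/mol, is smaller than that of partner A, 19.4 kcal/mol. Set against that stands an electronic interaction energy of -33.0 kcal/mol between the two distorted partners at the transition state at B3LYP-D3(BJ)/def2-SVP in the gas phase. And where does the step end? The calculation arrives at a -22.7 kcal/mol reaction energy in electronic energy between the minima at the two ends of the path at ωB97M-V/def2-TZVP//B3LYP-D3(BJ)/def2-SVP in the gas phase.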